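`CC[C:4]#[N+:8][O-:3].CN(C)[C:2]#[N:5]`

How high is the barrier of the step below, once the kind of energy and the starting point of the count are stated?

In the first partner, C4 carries an ethyl group and is triply bonded to N8, which bears a formal positive charge; O3, on N8, bears a formal negative charge. In the second partner, C2 carries a dimethylamino group and is triply bonded to the terminal nitrogen N5. The reaction as drawn is `CC[C:4]#[N+:8][O-:3].CN(C)[C:2]#[N:5]>>CC[c:4]1[n:8][o:3][c:2](N(C)C)[n:5]1`. The step drawn here, read from left to right, is a 1,3-dipolar cycloaddition of a nitrile oxide to a cyano group. The two new bonds are C4-N5 and O3-C2. The product holds a ring of five atoms, C4, N8, O3, C2 and N5, with the ethyl group on C4 and the dimethylamino group on C2.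

How high does the saddle point between these structures stand? Which number does each kind of energy give, and what happens to the number when the count starts from the complex of the two partners?

Here the level is ωB97M-V/def2-TZVP//B3LYP-D3(BJ)/def2-SVP in the gas phase, energies are told in electronic energy and a barrier is measured from the separated molecules, save where something else is named. The calculation assigns the step an 11.6 kcal/mol barrier in electronic energy above the separated molecules at ωB97M-V/def2-TZVP//B3LYP-D3(BJ)/def2-SVP in the gas phase.

Going on from this bare value, zero-point energy brings a 12.2 kcal/mol barrier in electronic energy with zero-point energy above the separated molecules at ωB97M-V/def2-TZVP//B3LYP-D3(BJ)/def2-SVP in the gas phase. Going from electronic energy to electronic energy with zero-point energy at B3LYP-D3(BJ)/def2-SVP in the gas phase moves the barrier, counted from the separated molecules, by 0.6 kcal/mol: the two values count as about the same. Enthalpy comes next, with an 11.9 kcal/mol barrier in enthalpy above the separated molecules at ωB97M-V/def2-TZVP//B3LYP-D3(BJ)/def2-SVP in the gas phase. Going from electronic energy to enthalpy at B3LYP-D3(BJ)/def2-SVP in the gas phase moves the barrier, counted from the separated molecules, by 0.3 kcal/mol: the two values count as about the same. Harmonic free energy then brings a 23.7 kcal/mol barrier in free energy (harmonic, 1 atm) above the separated molecules at ωB97M-V/def2-TZVP//B3LYP-D3(BJ)/def2-SVP in the gas phase. Going from electronic energy to free energy (harmonic, 1 atm) at B3LYP-D3(BJ)/def2-SVP in the gas phase raises the barrier, counted from the separated molecules, by 12.1 kcal/mol.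

The treatment of low modes after Grimme places the entropy of each vibration between that of a harmonic oscillator and that of a free rotor, the softer vibrations lying closer to the rotor, while zero-point energy and enthalpy stay harmonic. This treatment yields a 24.9 kcal/mol barrier in free energy (low modes after Grimme, 1 atm) above the separated molecules at ωB97M-V/def2-TZVP//B3LYP-D3(BJ)/def2-SVP in the gas phase. Going from electronic energy to free energy (low modes after Grimme, 1 atm) at B3LYP-D3(BJ)/def2-SVP in the gas phase raises the barrier, counted from the separated molecules, by 13.3 kcal/mol.

The standard state is the remaining choice. With the harmonic treatment, the other standard state gives a 21.9 kcal/mol barrier in free energy (harmonic, 1 M) above the separated molecules at ωB97M-V/def2-TZVP//B3LYP-D3(BJ)/def2-SVP in the gas phase. With low modes after Grimme, it gives a 23.0 kcal/mol barrier in free energy (low modes after Grimme, 1 M) above the separated molecules at ωB97M-V/def2-TZVP//B3LYP-D3(BJ)/def2-SVP in the gas phase.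

Each of these values starts from the separated molecules. The reactant end of the path is a minimum of its own, the complex of the two partners, and it offers a second zero. Counted from the complex of the two partners the barrier in electronic energy at B3LYP-D3(BJ)/def2-SVP in the gas phase is 10.2 kcal/mol higher than counted from the separated molecules. One caution: in a basis of this size each partner borrows the other's basis functions once the two are close, which lowers the complex and the transition state by a few kcal/mol against the separated molecules (basis-set superposition). From this complex, the calculation yields a 19.5 kcal/mol barrier in electronic energy above the complex of the two partners at ωB97M-V/def2-TZVP//B3LYP-D3(BJ)/def2-SVP in the gas phase. Enthalpy from the same zero comes to an 18.4 kcal/mol barrier in enthalpy above the complex of the two partners at ωB97M-V/def2-TZVP//B3LYP-D3(BJ)/def2-SVP in the gas phase. Harmonic free energy from that zero comes to a 21.4 kcal/mol barrier in free energy (harmonic, 1 atm) above the complex of the two partners at ωB97M-V/def2-TZVP//B3LYP-D3(BJ)/def2-SVP in the gas phase. Free energy with low modes after Grimme comes to a 20.7 kcal/mol barrier in free energy (low modes after Grimme, 1 atm) above the complex of the two partners at ωB97M-V/def2-TZVP//B3LYP-D3(BJ)/def2-SVP in the gas phase.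

Where does the step lead? The step shows a -54.8 kcal/mol reaction energy in electronic energy between the minima at the two ends of the path at B3LYP-D3(BJ)/def2-SVP in the gas phase. It ends on a -60.9 kcal/mol reaction energy in electronic energy between the minima at the two ends of the path at ωB97M-V/def2-TZVP//B3LYP-D3(BJ)/def2-SVP in the gas phase.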